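The reaction as drawn is `C[C:6](=O)[C@:5]1(C(F)F)[CH:7]=[CH:2][CH:3]=[CH:8]1>>C[C:6](=O)[C@H:7]1[C:5](C(F)F)=[CH:8][CH:3]=[CH:2]1`. The reactant is a five-membered carbon ring in which C5 is the one saturated ring atom. C5 carries no hydrogen and bears two substituents: an acetyl group, attached through its carbonyl carbon C6, and a difluoromethyl group. Its ring neighbours are C7 and C8, each bearing one hydrogen. C7 stands in a ring double bond to C2, and C8 stands in a ring double bond to C3. C2 and C3, with one hydrogen each, are joined by the single bond between those two double bonds. As drawn, from left to right, this step is a [1,5]-sigmatropic shift of an acyl group around a cyclopentadiene ring. The acetyl group is the group that changes its ring atom: C6-C5 breaks and C6-C7 forms, and C6 keeps its methyl group and its oxygen. The difluoromethyl group stays on C5. The old and the new point of attachment are direct ring neighbours, and the ring bond between them is drawn single on both sides. The other four changes lie within the ring. C7-C2 drops to a single bond, and C3-C8 drops to a single bond. C5-C8 rises to a double bond, and C2-C3 rises to a double bond. New in the product is a saturated ring carbon at C7, bearing the acetyl group and its own hydrogen, while C5 now bears the difluoromethyl group alone. Counted from the reactant at its lowest located minimum: electronic energies, gas phase, geometries from B3LYP-D3(BJ)/def2-SVP throughout. Between B3LYP/def2-SVP and B3LYP-D3(BJ)/def2-SVP this step's barrier moves by +0.5 kcal/mol: from 24.4 kcal/mol to 24.9 kcal/mol. Of its class 136 steps are computed alike: for them that move has a median of +0.4 kcal/mol, and eight of ten lie between -0.3 kcal/mol and +1.2 kcal/mol: this step lies inside that span. The class's median move, +0.4 kcal/mol, is small: what counts on a next step of this class computed alike is the allowance: the barrier at B3LYP/def2-SVP with the median added came within 0.8 kcal/mol of the barrier at B3LYP-D3(BJ)/def2-SVP in eight of ten or more of these steps. This step's own sum, 24.8 kcal/mol, misses its barrier at B3LYP-D3(BJ)/def2-SVP by 0.1 kcal/mol: within the allowance; with nothing added the two barriers lie 0.5 kcal/mol apart; this step is itself among the 136 steps counted.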